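What happens to the atoms in `CC[C:2](=[CH2:4])[CH2:8][N+:9](C)(C)[O-:5]>>CC[C:2]([CH2:4][O:5][N:9](C)C)=[CH2:8]`, and how firm is the height of its barrier?

The bond to make is C4-O5, and the bond to break is C8-N9. The step drawn here, read from left to right, is a [2,3]-Meisenheimer rearrangement of an allylic amine oxide. In the reactant, N9 carries a formal positive charge and the oxygen O5 bonded to it a formal negative charge. N9 also bears two methyl groups and the methylene carbon C8. C8 is joined to C2, and C2 carries an ethyl group and a double bond to the methylene end C4. The atoms O5, N9, C8, C2 and C4 form an open chain with O5 and C4 at its two ends. C4-C2 drops to a single bond, and C2-C8 rises to a double bond. In the product `[CH2:8]=[C:2](CC)[CH2:4][O:5][N:9](C)C`, C8 is the new methylene end, C4 bears O5, and N9, formally neutral, bears O5 and the two methyl groups.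

Counted from the reactant at its lowest located minimum: electronic energies, gas phase, geometries from B3LYP-D3(BJ)/def2-SVP throughout. From M06-2X/def2-TZVP to ωB97M-V/def2-TZVP this step's barrier goes from 27.1 kcal/mol to 25.3 kcal/mol: by -1.8 kcal/mol. Over 91 steps of the class, computed alike, that change has a median of -1.5 kcal/mol; its middle eight tenths run from -1.9 kcal/mol to +0.1 kcal/mol: this step lies inside that span. The allowance is larger than the size of the class's median move, -1.5 kcal/mol, and carries more weight; take what M06-2X/def2-TZVP gives for the barrier of a next step computed alike, add the class's median, and the result estimates the ωB97M-V/def2-TZVP barrier within an allowance of 1.6 kcal/mol: among the steps counted the allowance covered eight of ten or more. Before anything is added, this step's two barriers stand 1.8 kcal/mol apart; the sum with the median is 25.6 kcal/mol, 0.3 kcal/mol the distance left: within the allowance. This step does not belong to the 91 steps counted.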